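`C[C:6]([O:7][CH2:3][C:9](C1CCCC1)=[CH2:5])=[S:8]`

Look at the two structures and you find a methyl group on the carbon C6 and a cyclopentyl ring on C9: `C[C:6]([O:7][CH2:3][C:9](C1CCCC1)=[CH2:5])=[S:8]>>C[C:6](=[O:7])[S:8][CH2:5][C:9](C1CCCC1)=[CH2:3]`. The step drawn here, read from left to right, is a concerted [3,3] rearrangement of an O-allylic thiono compound to the S-allylic thiolo compound. What does the reactant hold at its reacting atoms? C6 bears S8 by a double bond and O7 by a single bond. O7 leads on to the methylene carbon C3, and C3 is joined to C9, which is double-bonded to the methylene carbon C5. Which bonds change? S8-C5 forms and O7-C3 breaks. C6-O7 rises to a double bond and S8-C6 drops to a single bond. C3-C9 rises to a double bond and C9-C5 drops to a single bond. What is new in the product, then? You now see C6 bearing a carbonyl oxygen, S8 linking C6 to C5, and C3 as the methylene end of the new double bond to C9. On geometries from B3LYP-D3(BJ)/def2-SVP throughout: electronic energies in the gas phase, with barriers from the reactant at its lowest located minimum. This step's barrier is 32.6 kcal/mol at B3LYP/def2-SVP and 29.1 kcal/mol at B3LYP-D3(BJ)/def2-SVP: it moves by -3.5 kcal/mol. Over 201 steps of the class, computed alike, that change has a median of -2.2 kcal/mol; its middle eight tenths run from -3.5 kcal/mol to -1.0 kcal/mol: this step lies at the lower edge of that span. For a next step of this class computed alike, add the class's median to its barrier at B3LYP/def2-SVP and allow 1.3 kcal/mol either way for the barrier at B3LYP-D3(BJ)/def2-SVP: in the class itself that held for eight of ten or more of the steps. If nothing is added, this step's barrier at B3LYP/def2-SVP is 3.5 kcal/mol off the one at B3LYP-D3(BJ)/def2-SVP; with the median added the sum reads 30.4 kcal/mol and misses by 1.3 kcal/mol: within the allowance. This step is one of the 201 steps counted.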